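In `C[Si](C)(C)CC[CH:1]=[O+:9][BH3-:4]>>C[Si](C)(C)CC[CH2:1][O:9][BH2:4]` you have to make H4-C1 and break B4-H4. The step drawn here, read from left to right, is a hydride shift from boron to carbon in the Lewis adduct of a borane and a carbonyl compound.

What are you looking at on the left? It is a single molecule, the adduct itself. Its carbonyl carbon, C1, carries one hydrogen, a double bond to O9 and a chain of two methylene groups. That chain ends at a silicon atom with three methyl groups on it, a trimethylsilyl group. What sits on O9? Besides C1, it has a single bond to B4, and as drawn O9 carries a formal plus charge. B4 carries the formal minus charge and bears three hydrogens, H4 among them.

Now take the changes one at a time. Which hydrogen has to change partners? H4, out of the three on boron; the other two stay on B4 as drawn. B4-H4 breaks, H4-C1 forms, and in the same step C1-O9 drops to a single bond. How many bonds are drawn as forming, and how many as breaking? One of each. And B4-O9? You will find it drawn as a single bond on both sides of the arrow. Which part of the molecule has no drawn change at all? The two methylene groups, the silicon atom and its three methyl groups, along with the hydrogen that C1 carries from the start.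

What is new on the right? C1 now bears two hydrogens, the former H4 being the new one, and the formal charges on O9 and B4 are gone, leaving a neutral molecule with three atoms in a row: C1, O9, B4.

Both barriers count from the reactant at its lowest located minimum, at B3LYP-D3(BJ)/def2-SVP in the gas phase, with geometries and harmonic frequencies of that level; in this class one molecule passes through the saddle point. Vibrations keep half a quantum each even at absolute zero: the zero-point energy; its change on the way to the saddle point goes into the barrier. In electronic energy 15.4 kcal/mol, with zero-point energy 14.5 kcal/mol: this reaction's correction comes to -0.9 kcal/mol. 177 reactions of the class are counted: their median correction is -0.9 kcal/mol, and four of five run from -1.2 kcal/mol to -0.7 kcal/mol. Taking 0.9 kcal/mol off the electronic barrier of each of these reactions gave the one with zero-point energy to within 0.3 kcal/mol in at least four cases in five: the margin to keep. 15.4 kcal/mol less 0.9 kcal/mol leaves 14.5 kcal/mol; computed: 14.5 kcal/mol; the gap, 0.0 kcal/mol, lies inside the margin.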